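`CCO[C@:6]1(C)[CH:5]=[CH:2][CH2:4]1`

The bonds to be broken and remade among C6, C5, C2 and C4 can be read off the reaction `CCO[C@:6]1(C)[CH:5]=[CH:2][CH2:4]1>>CCO/[C:6](C)=[CH:5]\[CH:2]=[CH2:4]`. As drawn, from left to right, this step is an electrocyclic ring opening of a cyclobutene.

The reactant is a four-membered carbon ring made up of C6, C5, C2 and C4, with its one double bond between C5 and C2. C6 carries no hydrogen: it bears an ethoxy group, joined through its oxygen, and a methyl group, and its two remaining bonds run to C5 and C4 within the ring. This carbon is the one stereocentre of the molecule, and it is drawn with a defined configuration. C5 and C2 each bear one hydrogen. C4 is a methylene carbon, bonded to C2 and to C6.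

The C6-C4 bond breaks, and it is the one bond lost outright. No bond forms between atoms that are unbonded in the reactant. C6-C5 rises to a double bond, C2-C4 rises to a double bond, and C5-C2 drops to a single bond. The ethoxy group, the methyl group and the hydrogens stay on the carbons that bear them in the reactant.

The product is an open-chain diene in which the double bonds C6-C5 and C2-C4 are new and are joined by C5-C2. C4 is now a terminal methylene carbon, and the stereocentre at C6 is gone. The C6-C5 double bond is drawn with a defined geometry, the ethoxy group cis to C2 and the methyl group trans to it.

Counted from the reactant at its lowest located minimum: electronic energies, gas phase, geometries from B3LYP-D3(BJ)/def2-SVP throughout. This step's barrier reads 42.9 kcal/mol at B3LYP-D3(BJ)/def2-SVP and 41.1 kcal/mol at B3LYP-D3(BJ)/def2-TZVP, a move by -1.8 kcal/mol. Over 208 steps of the class, computed alike, that change has a median of -2.1 kcal/mol; its middle eight tenths run from -2.4 kcal/mol to -1.6 kcal/mol: this step lies inside that span. In eight of ten or more of these steps the class's median, added to the barrier at B3LYP-D3(BJ)/def2-SVP, gave the barrier at B3LYP-D3(BJ)/def2-TZVP to within 0.5 kcal/mol: on a next step of the class computed alike allow for that much. Tried on this step: 40.8 kcal/mol expected, 41.1 kcal/mol found at B3LYP-D3(BJ)/def2-TZVP: off by 0.3 kcal/mol, inside the allowance.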